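`COCO[C:2](=[O:7])[N:4](C)[Si:6](C)(C)C>>COCO/[C:2]([O:7][Si:6](C)(C)C)=[N:4]\C`

`C[N:4]([C:2](OCC#N)=[O:7])[Si:6](C)(C)C>>C/[N:4]=[C:2](\OCC#N)[O:7][Si:6](C)(C)C`

Each of the two reactions drawn here, read from left to right, is a 1,3-shift of a silyl group from nitrogen to oxygen.

A single group separates the two structures: the methoxymethyl member carries a methoxymethyl group where the cyanomethyl member carries a cyanomethyl group. Each reactant is a carbamate. C2 is the carbonyl carbon, doubly bonded to O7 and singly bonded to N4 and to an unlabelled oxygen. N4 bears a methyl group and a trimethylsilyl group, whose silicon is Si6. The unlabelled oxygen bears the varied group, a methylene carrying a methoxy group in the methoxymethyl member and a methylene carrying a cyano group in the cyanomethyl member. In both reactions, Si6-O7 forms and Si6-N4 breaks. N4-C2 rises to a double bond and C2-O7 drops to a single bond. The varied group stands further off than any atom that gains or loses a bond: the unlabelled oxygen joins it to C2, and C2 is bonded to N4 and O7. Each product has C2 doubly bonded to N4, which keeps its methyl group, and singly bonded to O7, which bears the trimethylsilyl group, and to the unlabelled oxygen, which keeps the varied group.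

The zero of both barriers is the reactant at its lowest located minimum; which barrier is the lower is said only for gaps over 1.0 kcal/mol; one set of geometries, from the gas phase, serves both media; all barriers here are electronic energies from one level, B3LYP-D3(BJ)/def2-SVP. The barriers in the gas phase are 23.7 kcal/mol for the methoxymethyl member and 26.2 kcal/mol for the cyanomethyl member; the methoxymethyl member's is the lower by 2.5 kcal/mol. For the methoxymethyl member the barrier in a conductor-like polarizable continuum model of acetonitrile is 24.8 kcal/mol, for the cyanomethyl member it is 27.2 kcal/mol: the two lie 2.4 kcal/mol apart, and the methoxymethyl member has the lower barrier. The methoxymethyl member's barrier moves by +1.1 kcal/mol from the gas phase to the conductor-like model of acetonitrile, the cyanomethyl member's by +1.0 kcal/mol; taken as the cyanomethyl member's barrier less the methoxymethyl member's, the gap is +2.5 kcal/mol in the gas phase and +2.4 kcal/mol in the conductor-like model of acetonitrile, a move of 0.1 kcal/mol. With 244 pairs of 171 reactions of this class counted, the median size of a barrier's move is 0.8 kcal/mol, that of a gap's move 0.2 kcal/mol; 0.5 kcal/mol or less holds for eight of ten gaps; of the 162 pairs whose gap is called in the gas phase, the order is kept in the conductor-like model of acetonitrile by 152, turned round by none and too close to call for 10; this pair is among those counted. Where a further pair of the class comes in, what the gap is in the gas phase serves as the estimate in the conductor-like model of acetonitrile, and 0.5 kcal/mol is what eight of ten keep within; a single barrier is another matter: its median move, 0.8 kcal/mol, is at least twice the gap's, 0.2 kcal/mol; the 0.5 kcal/mol comes from the spread of the gaps' moves and holds nothing of the error of the continuum model. The gap of this pair moves by 0.1 kcal/mol, which lies within the 0.5 kcal/mol of eight in ten; the methoxymethyl member has the lower barrier in the gas phase and in the conductor-like model of acetonitrile alike: the order holds.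

How often such an estimate holds was counted on some computed cases of the class; for further cases it may hold less often.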